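What sits on the reacting atoms of `C[C:3](=[O:6])[C:7](C1CCCC1)=[C:10]=[O:2].C[C:9]#[CH:4]>>C[c:3]1[o:6][c:9](C)[cH:4][c:10](=[O:2])[c:7]1C1CCCC1`? In `C[C:3](=[O:6])[C:7](=[C:10]=[O:2])C1CCCC1`, C3 bears a methyl group and a double bond to O6. Its neighbour C7 bears the cyclopentyl group and links C3 to C10, and C10 carries O2. In `[CH:4]#[C:9]C`, C9 bears a methyl group and C4 bears a hydrogen, and these two carbons share a triple bond.

Which bonds must form? The new bonds are O6-C9 and C10-C4. The product is `Cc1cc(=O)c(C2CCCC2)c(C)o1`. As drawn, from left to right, this step is a [4+2] cycloaddition of an alpha-oxoketene with an alkyne to a 4H-pyran-4-one.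

How high should the barrier be? The forecaster reasoned that the cumulated ketene unit would be an electron-poor, reactive partner. It thought that the alkyne would be a sluggish partner. The forecaster mistakenly argued that lost translational and rotational freedom would add to the electronic barrier, though that loss of entropy raises the barrier in free energy, not in electronic energy. It judged that these factors would balance one another.

How much energy should the step release? The forecaster reasoned that two pi bonds would be traded for two sigma bonds. It expected the new ring to bring stabilisation of its own.

Now the calculation, where energies are given in electronic energy at ωB97M-V/def2-TZVP//B3LYP-D3(BJ)/def2-SVP in the gas phase, unless something else is named, and a barrier is counted from the separated molecules. The step has a barrier in electronic energy above the separated molecules at ωB97M-V/def2-TZVP//B3LYP-D3(BJ)/def2-SVP in the gas phase that comes to 22.8 kcal/mol. The blind forecast of 22.0 kcal/mol for the barrier in electronic energy above the separated molecules at ωB97M-V/def2-TZVP//B3LYP-D3(BJ)/def2-SVP in the gas phase came out 0.8 kcal/mol too low, which counts as a hit.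

Does the kind of energy change the number? The first correction gives a barrier in electronic energy with zero-point energy above the separated molecules at ωB97M-V/def2-TZVP//B3LYP-D3(BJ)/def2-SVP in the gas phase that comes to 23.5 kcal/mol. The enthalpy of activation is the difference in enthalpy between the saddle point and the separated molecules. The step then has a barrier in enthalpy above the separated molecules at ωB97M-V/def2-TZVP//B3LYP-D3(BJ)/def2-SVP in the gas phase that comes to 23.0 kcal/mol. Free energy opens with a barrier in free energy (harmonic, 1 atm) above the separated molecules at ωB97M-V/def2-TZVP//B3LYP-D3(BJ)/def2-SVP in the gas phase that comes to 34.8 kcal/mol. Next comes a barrier in free energy (low modes after Grimme, 1 atm) above the separated molecules at ωB97M-V/def2-TZVP//B3LYP-D3(BJ)/def2-SVP in the gas phase that comes to 35.4 kcal/mol. A change of standard state brings a barrier in free energy (harmonic, 1 M) above the separated molecules at ωB97M-V/def2-TZVP//B3LYP-D3(BJ)/def2-SVP in the gas phase that comes to 32.9 kcal/mol. The remaining combination yields a barrier in free energy (low modes after Grimme, 1 M) above the separated molecules at ωB97M-V/def2-TZVP//B3LYP-D3(BJ)/def2-SVP in the gas phase that comes to 33.5 kcal/mol.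

What do other levels make of the same structures? On the geometries optimised at B3LYP-D3(BJ)/def2-SVP, the saddle point's and those of the minima on both sides, the barrier in electronic energy above the separated molecules in the gas phase comes to 16.3 kcal/mol at B3LYP-D3(BJ)/def2-SVP, 19.7 kcal/mol at B3LYP-D3(BJ)/def2-TZVP, 20.0 kcal/mol at M06-2X/6-31G(d), 20.4 kcal/mol at ωB97X-D/def2-SVP and 22.8 kcal/mol at ωB97M-V/def2-TZVP. Set against the geometry's own level, going from B3LYP-D3(BJ)/def2-SVP to B3LYP-D3(BJ)/def2-TZVP//B3LYP-D3(BJ)/def2-SVP, in electronic energy in the gas phase, raises the barrier, counted from the separated molecules, by 3.4 kcal/mol. In the same comparison, going from B3LYP-D3(BJ)/def2-SVP to M06-2X/6-31G(d)//B3LYP-D3(BJ)/def2-SVP, in electronic energy in the gas phase, raises the barrier, counted from the separated molecules, by 3.7 kcal/mol. For the third comparison, going from B3LYP-D3(BJ)/def2-SVP to ωB97X-D/def2-SVP//B3LYP-D3(BJ)/def2-SVP, in electronic energy in the gas phase, raises the barrier, counted from the separated molecules, by 4.2 kcal/mol.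

What does a surrounding continuum do? Four calculations answer this. Going from the gas phase to a conductor-like polarizable continuum model of toluene at B3LYP-D3(BJ)/def2-SVP, in electronic energy, moves the barrier, counted from the separated molecules, by 1.0 kcal/mol, which counts as about the same. Going from the gas phase to the SMD (solvation model based on density) continuum model of toluene at B3LYP-D3(BJ)/def2-SVP, in electronic energy, moves the barrier, counted from the separated molecules, by 0.8 kcal/mol, which counts as about the same. Going from the gas phase to a conductor-like polarizable continuum model of acetonitrile at B3LYP-D3(BJ)/def2-SVP, in electronic energy, raises the barrier, counted from the separated molecules, by 1.8 kcal/mol. Going from the gas phase to the SMD (solvation model based on density) continuum model of acetonitrile at B3LYP-D3(BJ)/def2-SVP, in electronic energy, raises the barrier, counted from the separated molecules, by 1.6 kcal/mol.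

Where does the step lead? The path closes with a -55.8 kcal/mol reaction energy in electronic energy between the minima at the two ends of the path at ωB97M-V/def2-TZVP//B3LYP-D3(BJ)/def2-SVP in the gas phase. The geometry's own level has a -60.6 kcal/mol reaction energy in electronic energy between the minima at the two ends of the path at B3LYP-D3(BJ)/def2-SVP in the gas phase. The free molecules show a -59.0 kcal/mol reaction energy in electronic energy between the separate, relaxed molecules of the two sides at ωB97M-V/def2-TZVP//B3LYP-D3(BJ)/def2-SVP in the gas phase. The blind forecast of -60.0 kcal/mol for the reaction energy in electronic energy between the separate, relaxed molecules of the two sides at ωB97M-V/def2-TZVP//B3LYP-D3(BJ)/def2-SVP in the gas phase came out 1.0 kcal/mol too low, which counts as a hit.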